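In `C[S@H+:3][Si-:7](C1CCC1)C1CCC1>>C[S:3][SiH:7](C1CCC1)C1CCC1`, the bond to be made is Si7-H3 and the bond to be broken is S3-H3. As drawn, from left to right, this step is a shift of a hydrogen from sulfur to silicon in the Lewis adduct of a silylene with a single thiol molecule, the second half of the insertion into the S-H bond, computed in the gas phase.

The molecule on the left, `C[SH+:3][Si-:7](C1CCC1)C1CCC1`, is one species with two formal charges of opposite sign: S3 is drawn with a positive charge and Si7 with a negative one. S3 makes three bonds in this drawing, one of them to H3 and another to a methyl group, and the labelled structure fixes the handedness at this sulfur. Si7 bears two cyclobutyl groups, each a four-membered carbon ring attached through one of its ring carbons, and it has no hydrogen on this side of the arrow.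

The molecule on the right, `C[S:3][SiH:7](C1CCC1)C1CCC1`, carries no formal charge on any atom. The former H3 is now bonded to Si7, which makes four bonds in this drawing. S3 has lost H3 and makes two bonds, and with that it has lost the handedness marked on the left. The methyl group on S3 and the sulfur attached to Si7 make a methylthio group on the silicon, and the two cyclobutyl groups complete the set of four bonds at Si7.

A single level serves throughout, B3LYP-D3(BJ)/def2-SVP in the gas phase, for geometries and harmonic frequencies too; the class is one in which one molecule becomes another; for both reaction energies the reactant side's energy is taken off the product side's: a difference between the reactant and the product, each at its lowest located minimum. This step's reaction energy is -51.3 kcal/mol in electronic energy and -50.6 kcal/mol with zero-point energy: a correction of +0.7 kcal/mol. The correction is a change in zero-point energy, the energy that every vibration keeps even at absolute zero: no molecule is gained or lost here, so the correction reflects stiffer or softer vibrations, not more or fewer of them. Taking every class together, over 17,607 computed steps in which one molecule becomes another, none larger than 26 non-hydrogen atoms, the correction has a median of 0.0 kcal/mol, and four in five lie between -0.9 kcal/mol and +1.9 kcal/mol; where no class is known, the rule by the count of molecules adds nothing to the electronic reaction energy; keep a margin of 1.9 kcal/mol. Narrowed to this class (141 counted steps) the median correction is +0.8 kcal/mol and four in five fall between +0.7 kcal/mol and +1.0 kcal/mol; this step's own correction lies at the lower end of that range. With the class known, add 0.8 kcal/mol to a further step's electronic reaction energy to get the one with zero-point energy, with a margin of 0.2 kcal/mol (how far that range reaches from its median: at least four in five of the counted steps stay within that margin); what the margin covers is the correction's spread, not the error of a reaction energy. On this step the rule by the count of molecules adds nothing: -51.3 kcal/mol against -50.6 kcal/mol computed, 0.7 kcal/mol apart, inside the count's margin of 1.9 kcal/mol. By the class's rule the estimate is -51.3 kcal/mol plus 0.8 kcal/mol, or -50.5 kcal/mol: a gap of 0.1 kcal/mol to the computed -50.6 kcal/mol, inside that rule's margin of 0.2 kcal/mol; here the class's rule comes nearer.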